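Bonds first, and here is the whole step: `[CuH:3]<-1(<-[C:5]2N(CCN2c2c(cc(cc2C)C)C)c2c(cc(cc2C)C)C)<-[CH:4](Cn2c3c(c(C)c2C)cc(C(N)=O)nc3OCc2ccc(F)cc2)=[CH2:2]1>>[Cu:3](<-[C:5]1N(c2c(cc(C)cc2C)C)CCN1c1c(cc(C)cc1C)C)[C@@H:4]([CH3:2])Cn1c(C)c(C)c2c1c(nc(C(N)=O)c2)OCc1ccc(cc1)F`. By the drawing, C2-H3 forms while Cu3-H3 and Cu3-C2 break. Reading the product side, H3 ends up on C2, which becomes a methyl group, and Cu3 stays on C4 alone. The change drawn is an insertion of an alkene into a copper-hydrogen bond that leaves copper on the inner carbon. Now the metal: Cu3 carries H3, C5, and the alkene made of C4 and C2, held side-on. The ligands of Cu3 at the start include a dimesityl imidazolidinylidene carbene. OrbMol v2 (a neural network potential) yielded both geometries and energies; OrbMol v2 approximates ωB97M-V/def2-TZVPD, and a small network trained at that level on similar steps corrected both geometries and energies. C2 is the terminal carbon of the alkene. C4 carries a methylene group, and that group links to the ring nitrogen of a fused aromatic ring system with methyl groups, a primary amide and a fluorobenzyl ether on it.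

The drawing leaves some questions open. Which alkene carbon gets the hydrogen, and who decided that? The direction of addition was set by the drawing and not found by the calculation, and the direction with Cu3 on C2 is not covered here. Could the hydride go after some other group on this large substrate before it reaches the alkene? Whether the hydride would take another group of the molecule first was not examined. What spin state applies here? All three points were treated as singlets.

Now the shape, beginning with the travelling hydrogen. Cu3-H3 is 1.57 Å at the start and 1.60 Å in the transition state, and C2-H3 is 1.59 Å at the saddle. Next, the carbon framework around the metal. Cu3-C2 runs from 2.03 Å at the start to 2.02 Å in the transition state, and C4-C2 passes from 1.38 Å at the start to 1.45 Å at the saddle point. On the carbene side, Cu3-C5 is 1.90 Å in the transition structure. No bond lengths are quoted for the end, as too few were checked.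

Then the energies. Values are gas-phase electronic energy, counted from the starting minimum. The hydrogen transfer passes through a saddle point 15.0 kcal/mol above the start. The path was traced from one initial conformer. Counted from the start, the final form is 16.3 kcal/mol lower. That leaves 31.3 kcal/mol for the reverse step. One note for my own bookkeeping: zero-point energy is left out of the electronic energies, while a hydrogen moves in this step.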